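Study notes on this step, starting at the reactant end of the path, where the azide `COC(=O)CN=[N+]=[N-]` and the alkene `C=C(C)OC` are two separate molecules. The whole reaction with its labels, so that I can follow the atoms: `COC(=O)C[N:1]=[N+:9]=[N-:7].CO[C:5](C)=[CH2:4]>>COC(=O)C[N:1]1[N:9]=[N:7][CH2:4][C@@:5]1(C)OC`. As drawn, from left to right, this step is a 1,3-dipolar cycloaddition of an azide to an alkene.

On the azide, N1 is the nitrogen that carries the methylene linked to the ester group, N9 is the central nitrogen with the formal plus charge, and N7 is the terminal nitrogen with the formal minus charge. On the alkene, C5 carries a methyl group and a methoxy group and is double-bonded to C4, the methylene end. The ester group, the methyl group and the methoxy group all stay as drawn on both sides of the arrow.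

The product as drawn has a five-membered ring made of N1, N9, N7, C4 and C5, and it carries no formal charges. In that ring N9 stands between N1 and N7. Reading across the arrow, two bonds form: N1-C5 and N7-C4. Each one joins an end of the azide to an end of the alkene. N1-N9 drops to a single bond, and C5-C4 drops to a single bond. C5 ends up with four different groups on it: N1, C4, the methyl group and the methoxy group.

Conventions for these notes: here the level is B3LYP-D3(BJ)/def2-SVP in the gas phase, energies are told in electronic energy and a barrier is measured from the complex of the two partners, save where something else is named. Also, by bond order is meant the Wiberg bond order in the IAO basis, by charge the IAO charge. The path runs in one stage.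

Now the two pairs of atoms that have to join, N1 with C5 and N7 with C4. 3% of the way along the stretch of the path in which the bonds change, the electronic energy at B3LYP-D3(BJ)/def2-SVP in the gas phase lies 13.0 kcal/mol above the complex of the two partners; N1-C5 measures 2.57 Å (bond order 0.05), N7-C4 measures 2.53 Å (0.07).

Where does the transition state lie? 37% of the stretch of the path in which the bonds change lies before the transition state. And how high is it? The climb comes out as a barrier of 20.9 kcal/mol in electronic energy above the complex of the two partners at B3LYP-D3(BJ)/def2-SVP in the gas phase. Beside that, the calculation sets a barrier of 24.7 kcal/mol in electronic energy above the complex of the two partners at ωB97M-V/def2-TZVP//B3LYP-D3(BJ)/def2-SVP in the gas phase.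

How far have the two forming bonds come at the transition state? Early or late is judged here by the bond orders: on average the two forming bonds have come 33% of their way at the transition state (early under 40%, late over 60%), which makes it early; the place on the way, in per cent of the stretch, is a second measure. Which of the two, N1-C5 or N7-C4, has come further there? At the transition state, N7-C4 is further along than N1-C5.

Back to the atom pairs N1 with C5 and N7 with C4. 37% of the way along the stretch of the path in which the bonds change, the electronic energy at B3LYP-D3(BJ)/def2-SVP in the gas phase lies 20.9 kcal/mol above the complex of the two partners; N1-C5 measures 2.30 Å (bond order 0.22), N7-C4 measures 2.05 Å (0.43). The point at 37% of that stretch is not the path's end: its energy stands 40.8 kcal/mol above the minimum at the product end of the path. The calculation gives a -19.9 kcal/mol reaction energy in electronic energy between the minima at the two ends of the path at B3LYP-D3(BJ)/def2-SVP in the gas phase.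

Do N1-C5 and N7-C4 change together or one after the other? Along the path N7-C4 changes before N1-C5. In numbers, N7-C4 is half changed at 42% of the stretch of the path in which the bonds change, and N1-C5 is half changed at 64% of that stretch.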